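`N[c:6]1[n:3][cH:9]o[c:8]1N`

What has to be made here, and what given up? One new bond, C8-C9, forms across the ring of `N[c:6]1[n:3][cH:9]o[c:8]1N`. No bond of the drawn structure breaks. The drawn double bonds have to move to make room for it. C8-C6 drops to a single bond, C6-N3 rises to a double bond, and C9-N3 drops to a single bond. The product is `N[C:6]1=[N:3][CH:9]2O[C:8]21N`. In it C8 and C9 are joined to each other and both to the ring oxygen, so the oxygen now sits in a small ring fused to the ring that holds C6 and N3. At the saddle point the reacting atoms C8 and C9 form a ring of three atoms with the bridging oxygen.

Before any height is quoted, a sceptic wants to know what the word barrier stands for. On that point, unless something else is named, an energy here is an electronic energy at B3LYP-D3(BJ)/def2-SVP in the gas phase, and a barrier is counted from the minimum at the reactant end of the path. The saddle point and the minima on both sides were optimised at B3LYP-D3(BJ)/def2-SVP, and every other level named below is a single point on those structures.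

How high is the climb to the saddle point at the level that found it? What do the other two levels make of the very same structures? Here with the saddle point and the minima on both sides kept as optimised at B3LYP-D3(BJ)/def2-SVP, the barrier in electronic energy above the minimum at the reactant end of the path in the gas phase comes to 87.8 kcal/mol at B3LYP-D3(BJ)/def2-SVP, 87.5 kcal/mol at B3LYP/def2-SVP and 86.3 kcal/mol at M06-2X/def2-TZVP.

A barrier tells nothing about where the path ends. What does the product minimum cost against the reactant minimum? The geometry's own level yields a 61.5 kcal/mol reaction energy in electronic energy between the minima at the two ends of the path at B3LYP-D3(BJ)/def2-SVP in the gas phase. The same question put to the next level brings a 61.0 kcal/mol reaction energy in electronic energy between the minima at the two ends of the path at B3LYP/def2-SVP//B3LYP-D3(BJ)/def2-SVP in the gas phase. The third level returns a 57.2 kcal/mol reaction energy in electronic energy between the minima at the two ends of the path at M06-2X/def2-TZVP//B3LYP-D3(BJ)/def2-SVP in the gas phase.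

Now the question that a quoted barrier always leaves open: how does the number move when the level is changed and the structures are kept? Taking the levels in the same order, going from B3LYP-D3(BJ)/def2-SVP to B3LYP/def2-SVP//B3LYP-D3(BJ)/def2-SVP, in electronic energy in the gas phase, moves the barrier, counted from the minimum at the reactant end of the path, by 0.3 kcal/mol, which counts as about the same. For the remaining level, going from B3LYP-D3(BJ)/def2-SVP to M06-2X/def2-TZVP//B3LYP-D3(BJ)/def2-SVP, in electronic energy in the gas phase, lowers the barrier, counted from the minimum at the reactant end of the path, by 1.5 kcal/mol.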